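`C[Si](C)(C)O[C:6](=[CH2:9])[O:7][CH2:4]/[CH:8]=[CH:5]/F`

A: C9-C5 forms and O7-C4 breaks. That is one new carbon-carbon bond and one carbon-oxygen bond lost, starting from `C[Si](C)(C)O[C:6](=[CH2:9])[O:7][CH2:4]/[CH:8]=[CH:5]/F`.

B: Read the starting structure for me. What sits at each end of that chain?

A: C9 is a methylene end on C6, and C6 also carries O7 and the oxygen with the trimethylsilyl group. C4 is a methylene between O7 and C8. C5 carries the fluorine and is double-bonded to C8.

B: And the bonds between the two that form and break?

A: Walk round the chain from C9. C9-C6 drops to a single bond. C6-O7 rises to a double bond. C4-C8 rises to a double bond. C8-C5 drops to a single bond.

B: So the six atoms C9, C6, O7, C4, C8 and C5 carry all the change. Where does that leave them on the product side?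

A: C9 is a methylene between C6 and C5, and C6 is the carbonyl carbon of the silyl ester group. C4 is the methylene end of a terminal alkene on C8. The trimethylsilyl group stays on its oxygen and the fluorine stays on C5. C5 now carries four different groups: fluorine, hydrogen, C8 and C9. A stereocentre appears there.

B: Then where is the fork? Do the two paths make different bonds?

A: They make and break the same bonds. The paths go by name, chair and boat, after the shape of the ring of six reacting atoms at the transition state. As drawn, the chair path ends at `[CH2:4]=[CH:8][C@H:5](F)[CH2:9][C:6](=[O:7])O[Si](C)(C)C` and the boat path at `[CH2:4]=[CH:8][C@@H:5](F)[CH2:9][C:6](=[O:7])O[Si](C)(C)C`. These are mirror images, and the hand drawn at C5 is arbitrary: each path gives both.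

B: So three things are open. How high is the barrier on each path, counted from the one reactant? How do the two products compare in energy? And what has happened to C9-C5 and O7-C4 at each transition state?

A: Take the barriers. Energies are given in electronic energy at ωB97M-V/def2-TZVP//B3LYP-D3(BJ)/def2-SVP in the gas phase, unless something else is named, and a barrier is counted from the reactant at its lowest located minimum. For the two transition states in the calculation, going from the chair path to the boat path raises the barrier in electronic energy above the reactant at its lowest located minimum at ωB97M-V/def2-TZVP//B3LYP-D3(BJ)/def2-SVP in the gas phase by 2.6 kcal/mol, from 24.2 kcal/mol to 26.8 kcal/mol.

B: What does that say about the fork?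

A: The chair path is favoured over the boat path, of the paths computed.

B: Now the product side. The two structures differ in configuration at C5. What are their energies?

A: The reaction energy in electronic energy between the separate, relaxed molecules of the two sides at ωB97M-V/def2-TZVP//B3LYP-D3(BJ)/def2-SVP in the gas phase on the chair path, -35.9 kcal/mol, and that on the boat path, -35.9 kcal/mol, are about the same.

B: On to the transition states themselves. How do we follow the progress of a bond?

A: Through its bond order: by bond order is meant the Wiberg bond order in the IAO basis, at B3LYP-D3(BJ)/def2-SVP. Set side by side, the two paths are about the same in the mean share of their change in bond order that the two forming and breaking bonds have made, the share of its change in bond order that C9-C5 has made and the share of its change in bond order that O7-C4 has made, all at the transition state.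

B: Then look inside each path. Of the forming bond and the breaking bond, which has come further at the chair transition state?

A: At the chair transition state, C9-C5 is less advanced than O7-C4.

B: And on the boat path?

A: O7-C4 is further along than C9-C5 at the boat transition state.

B: How evenly do the two bonds move on each path?

A: The calculation sets a synchronicity of 0.69 at the chair transition state beside a synchronicity of 0.64 at the boat transition state.

B: Where do the saddle points stand along the reaction?

A: The transition state is early in both paths.

B: One check remains. What do the barriers come to with the method used for the geometries?

A: With that method, the barrier in electronic energy above the reactant at its lowest located minimum at B3LYP-D3(BJ)/def2-SVP in the gas phase on the chair path, 19.7 kcal/mol, is lower than that on the boat path, 21.8 kcal/mol.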